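The question: what is "the barrier" of the step `C1CO[B:7]([CH2:2][CH:8]=[CH2:5])O1.FC(F)C[CH:4]=[O:1]>>FC(F)C[C@@H:4]([CH2:5][CH:8]=[CH2:2])[O:1][B:7]1OCCO1`, and which numbers can one saddle point carry under that name?

At the transition state the reacting atoms form a ring of six atoms, C2, C8, C5, C4, O1 and B7, in a boat shape. Around this ring C5-C4 forms, B7-O1 forms and C2-B7 breaks, in the same step. C8-C2 rises to a double bond, C5-C8 drops to a single bond, and O1-C4 drops to a single bond. B7 leaves C2 for O1, and the three-carbon chain is bound to C4 through C5, the end that carried no boron. The step drawn here, read from left to right, is an allylboration of an aldehyde.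

How high is the climb to this saddle point, in which kind of energy, and at which level? For the answer, the level is ωB97M-V/def2-TZVP//B3LYP-D3(BJ)/def2-SVP in the gas phase and the energies are given in electronic energy, unless something else is named; a barrier is counted from the separated molecules. In the calculation the step has an 11.8 kcal/mol barrier in electronic energy above the separated molecules at ωB97M-V/def2-TZVP//B3LYP-D3(BJ)/def2-SVP in the gas phase.

Zero-point vibrations enter next, and the calculation arrives at a 14.0 kcal/mol barrier in electronic energy with zero-point energy above the separated molecules at ωB97M-V/def2-TZVP//B3LYP-D3(BJ)/def2-SVP in the gas phase. Beside it, going from electronic energy to electronic energy with zero-point energy at B3LYP-D3(BJ)/def2-SVP in the gas phase raises the barrier, counted from the separated molecules, by 2.2 kcal/mol. Enthalpy is the next kind, with a 12.7 kcal/mol barrier in enthalpy above the separated molecules at ωB97M-V/def2-TZVP//B3LYP-D3(BJ)/def2-SVP in the gas phase. Alongside this, going from electronic energy to enthalpy at B3LYP-D3(BJ)/def2-SVP in the gas phase moves the barrier, counted from the separated molecules, by 0.9 kcal/mol, which counts as about the same.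

The free energy of activation is the free energy of the saddle point minus that of the reactants, the quantity that transition state theory places in the exponent of the rate constant. The harmonic treatment gives a 29.7 kcal/mol barrier in free energy (harmonic, 1 atm) above the separated molecules at ωB97M-V/def2-TZVP//B3LYP-D3(BJ)/def2-SVP in the gas phase. In the same way, going from electronic energy to free energy (harmonic, 1 atm) at B3LYP-D3(BJ)/def2-SVP in the gas phase raises the barrier, counted from the separated molecules, by 17.9 kcal/mol. The low modes get their own treatment next, giving a 29.3 kcal/mol barrier in free energy (low modes after Grimme, 1 atm) above the separated molecules at ωB97M-V/def2-TZVP//B3LYP-D3(BJ)/def2-SVP in the gas phase. Here, going from electronic energy to free energy (low modes after Grimme, 1 atm) at B3LYP-D3(BJ)/def2-SVP in the gas phase raises the barrier, counted from the separated molecules, by 17.5 kcal/mol.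

What does the standard state do to these values? A change of standard state leads to a 27.8 kcal/mol barrier in free energy (harmonic, 1 M) above the separated molecules at ωB97M-V/def2-TZVP//B3LYP-D3(BJ)/def2-SVP in the gas phase. The matching shift is plain: going from electronic energy to free energy (harmonic, 1 M) at B3LYP-D3(BJ)/def2-SVP in the gas phase raises the barrier, counted from the separated molecules, by 16.0 kcal/mol. With the low modes treated as well, the step has a 27.4 kcal/mol barrier in free energy (low modes after Grimme, 1 M) above the separated molecules at ωB97M-V/def2-TZVP//B3LYP-D3(BJ)/def2-SVP in the gas phase. For this last kind, going from electronic energy to free energy (low modes after Grimme, 1 M) at B3LYP-D3(BJ)/def2-SVP in the gas phase raises the barrier, counted from the separated molecules, by 15.6 kcal/mol.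

Do the same geometries give the same electronic barrier at other levels? With the saddle point and the minima on both sides kept as optimised at B3LYP-D3(BJ)/def2-SVP, the barrier in electronic energy above the separated molecules in the gas phase comes to 5.5 kcal/mol at B3LYP-D3(BJ)/def2-SVP, 9.7 kcal/mol at M06-2X/6-311+G(d,p), 8.0 kcal/mol at PBE0-D3(BJ)/def2-TZVP, 8.9 kcal/mol at ωB97X-D/def2-SVP and 11.8 kcal/mol at ωB97M-V/def2-TZVP. For the individual shifts, set against B3LYP-D3(BJ)/def2-SVP, M06-2X/6-311+G(d,p)//B3LYP-D3(BJ)/def2-SVP raises the barrier, counted from the separated molecules, by 4.2 kcal/mol, both in electronic energy in the gas phase. Next, set against B3LYP-D3(BJ)/def2-SVP, PBE0-D3(BJ)/def2-TZVP//B3LYP-D3(BJ)/def2-SVP raises the barrier, counted from the separated molecules, by 2.5 kcal/mol, both in electronic energy in the gas phase. Finally, set against B3LYP-D3(BJ)/def2-SVP, ωB97X-D/def2-SVP//B3LYP-D3(BJ)/def2-SVP raises the barrier, counted from the separated molecules, by 3.4 kcal/mol, both in electronic energy in the gas phase.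

Where does the step lead? The path has a reaction energy in electronic energy between the minima at the two ends of the path at B3LYP-D3(BJ)/def2-SVP in the gas phase that comes to -33.2 kcal/mol. The step has a reaction energy in electronic energy between the minima at the two ends of the path at ωB97M-V/def2-TZVP//B3LYP-D3(BJ)/def2-SVP in the gas phase that comes to -34.6 kcal/mol.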